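The aldehyde `O=CCF` bears a fluorine on the carbon beside its carbonyl carbon, and the aldehyde `O=CCc1c(F)c(F)c(F)c(F)c1F` bears a pentafluorophenyl ring on that same carbon. The diene in both members is `C=CC(=C)C`, and the fluoro member is drawn as `C[C:3]([CH:2]=[CH2:9])=[CH2:1].FC[CH:8]=[O:7]>>C[C:3]1=[CH:2][CH2:9][C@H:8](CF)[O:7][CH2:1]1`. C9-C8 forms between the diene end C9 and the carbonyl carbon C8, and C1-O7 forms between the diene end C1 and the carbonyl oxygen O7. Two bonds form and a ring of six atoms closes, giving `C[C:3]1=[CH:2][CH2:9][C@H:8](CF)[O:7][CH2:1]1` in the fluoro member and `C[C:3]1=[CH:2][CH2:9][C@H:8](Cc2c(F)c(F)c(F)c(F)c2F)[O:7][CH2:1]1` in the other. Across the drawn reaction C8-O7 drops to a single bond, C9-C2 drops to a single bond, C3-C1 drops to a single bond, and C2-C3 rises to a double bond. The varied group sits on no reacting atom; it stands one atom away from C8.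

The forecaster reasoned that the fluorine would pull strongly on C8 and lower the acceptor level of the carbonyl. It expected this to strengthen the interaction in the forming C9-C8 bond. The forecaster pictured the pentafluorophenyl ring as strongly withdrawing too, but it judged that its pull would be diluted on the way to C8. It expected the ring to add some conformational cost at the transition state. The forecaster concluded that the fluoro member would have the lower barrier and guessed a size for the gap between the two.

Energies are given in electronic energy at ωB97M-V/def2-TZVP//B3LYP-D3(BJ)/def2-SVP in the gas phase and a barrier is counted from the separated molecules, unless something else is named. The members are compared by their exo transition states, and the endo ones are left out. The blind forecast that the fluoro member would have the lower barrier holds: the barrier in electronic energy above the separated molecules at ωB97M-V/def2-TZVP//B3LYP-D3(BJ)/def2-SVP in the gas phase for the pentafluorophenyl member, 27.8 kcal/mol, is higher than that for the fluoro member, 25.4 kcal/mol. As for the size of the gap, the blind forecast of 1.5 kcal/mol for the gap by which the fluoro member would lie below the other, both barriers taken in electronic energy above the separated molecules at ωB97M-V/def2-TZVP//B3LYP-D3(BJ)/def2-SVP in the gas phase, came out 0.9 kcal/mol too small, which counts as a hit. In the calculation, the barrier in electronic energy above the separated molecules at ωB97M-V/def2-TZVP//B3LYP-D3(BJ)/def2-SVP in the gas phase of the fluoro member lies 2.4 kcal/mol below that of the pentafluorophenyl member.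

The transition states come next. C9-C8 ends on C8, the atom beside the carbon that carries the varied group, and C1-O7 ends on O7, one atom beyond. By bond order is meant the Wiberg bond order in the IAO basis, by charge the IAO charge, at B3LYP-D3(BJ)/def2-SVP. The two members are about the same in the mean share of their change in bond order that the two forming bonds have made, the charge on C9, the charge on C1, the charge on C8, the charge on O7 and the synchronicity, all at the transition state. Along the path, the transition state is early in both members. For the end of the step, the reaction energy in electronic energy between the separate, relaxed molecules of the two sides at ωB97M-V/def2-TZVP//B3LYP-D3(BJ)/def2-SVP in the gas phase for the pentafluorophenyl member, -29.8 kcal/mol, and that for the fluoro member, -30.4 kcal/mol, are about the same. The geometries carry an energy of their own, and there the barrier in electronic energy above the separated molecules at B3LYP-D3(BJ)/def2-SVP in the gas phase for the pentafluorophenyl member, 21.9 kcal/mol, is higher than that for the fluoro member, 19.0 kcal/mol.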